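In `FC(F)(F)[C:3]#[N+:9][S-:5].C[C:6](C)=[CH:7]CC#N>>C[C:6]1(C)[S:5][N:9]=[C:3](C(F)(F)F)[C@@H:7]1CC#N`, a trifluoromethyl group sits on C3, two methyl groups sit on C6, and C7 bears one hydrogen and a methylene that carries the cyano group. The molecule that holds C3 offers a chain of three reacting atoms: C3 is drawn with a triple bond to N9, N9 has a formal positive charge, and S5, joined to N9 by a single bond, has a formal negative charge. Its partner is an open chain whose one carbon-carbon double bond lies between C6 and C7, and this is the bond that reacts. The two ends of the three-atom chain go onto the two ends of that double bond: C3-C7 forms as a new carbon-carbon bond, and S5-C6 forms as a new carbon-sulfur bond. C7-C6 drops to a single bond, and C3-N9 drops to a double bond. The product holds a new five-membered ring, with sulfur and nitrogen side by side in it, and it carries no formal charge.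

The numbers of 41 reactions of our own computing, each, as drawn, a 1,3-dipolar cycloaddition of a nitrile sulfide to an alkene, stand together on a card (a summary in numbers, counted over reactions of one class) of this reaction's class; all of them pair a nitrile sulfide with a trisubstituted alkene; their size: 13 to 18 non-hydrogen atoms in all. Energies are electronic energies at ωB97M-V/def2-TZVP//B3LYP-D3(BJ)/def2-SVP in the gas phase; a barrier counts from the separated molecules. The barriers on the card centre on a median of 9.8 kcal/mol and, for eight of ten, stay between 6.9 kcal/mol and 12.0 kcal/mol. The card checks itself: one member is left out and estimated by the median of the rest, and so each in turn; the mean miss is 1.8 kcal/mol, and for 49% of the members the estimate comes within two kcal/mol. The card's estimate for this reaction, made without it, comes to 9.8 kcal/mol. Computed for this reaction itself, the barrier is 7.0 kcal/mol. Against the card's middle eight tenths this barrier lies at the span's lower edge, within 0.1 kcal/mol of that end. The estimate came out 2.8 kcal/mol too high, a miss larger than the card's mean error of 1.8 kcal/mol. At the saddle point, for C3-C7 the card's middle eight tenths run from 2.19 Å to 2.26 Å, the card's estimate is 2.21 Å, the calculated length 2.24 Å; for S5-C6 the card's middle eight tenths run from 2.79 Å to 3.00 Å, the card's estimate is 2.87 Å, the calculated length 2.96 Å.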